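Notes to self on the cyclobutanone split, starting from the drawings. The amino member is `C[C:5]1(N)[C:2](=O)[CH2:3][CH2:1]1`, the methyl member is `C[C:5]1(C)[C:2](=O)[CH2:3][CH2:1]1`. Both are four-membered ring ketones. C5 is the quaternary ring carbon, joined to the carbonyl carbon C2 on one side and to the methylene C1 on the other; C3 is the methylene next to C2. C5 carries one methyl group in both members, plus the group that varies: an amino group or another methyl group. That places the change directly on an atom that takes part: C5-C2 breaks, C1-C3 breaks, and C5-C1 rises to a double bond, as does C2-C3. The fragments are ketene, `C=C=O`, and an alkene, `C=C(C)N` or `C=C(C)C`. Whole reaction for the amino case: `C[C:5]1(N)[C:2](=O)[CH2:3][CH2:1]1>>C[C:5](N)=[CH2:1].O=[C:2]=[CH2:3]`.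

What would one guess from the structures alone? The forecaster pictured positive character building up on the substituted carbon as its link to the carbonyl carbon stretches. It reasoned that a nitrogen lone pair on that carbon should stabilise such character better than a methyl group could. The forecaster thought that conjugation of the lone pair with the forming double bond would also be felt partway along the path. It expected the amino member to have the lower barrier, by a clear margin.

Convention for everything below: the level is ωB97M-V/def2-TZVP//B3LYP-D3(BJ)/def2-SVP in the gas phase and the energies are given in electronic energy, unless something else is named; a barrier is counted from the minimum at the reactant end of the path. On which member: the blind forecast that the amino member would have the lower barrier holds: the barrier in electronic energy above the minimum at the reactant end of the path at ωB97M-V/def2-TZVP//B3LYP-D3(BJ)/def2-SVP in the gas phase for the methyl member, 57.1 kcal/mol, is higher than that for the amino member, 55.7 kcal/mol. As the calculation has it, the barrier in electronic energy above the minimum at the reactant end of the path at ωB97M-V/def2-TZVP//B3LYP-D3(BJ)/def2-SVP in the gas phase of the amino member lies 1.4 kcal/mol below that of the methyl member. The blind forecast of 7.0 kcal/mol for the gap by which the amino member would lie below the other, both barriers taken in electronic energy above the minimum at the reactant end of the path at ωB97M-V/def2-TZVP//B3LYP-D3(BJ)/def2-SVP in the gas phase, came out 5.6 kcal/mol too large.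

Now the two transition states, bond by bond; in each the reacting atoms form a ring of four atoms. For the wording on progress, by bond order is meant the Wiberg bond order in the IAO basis, at B3LYP-D3(BJ)/def2-SVP. The varied group stands on C5. The bond to look at next is C5-C2, and with it a few overall descriptors: the two members are about the same in the C5-C2 distance, the mean share of their change in bond order that the two breaking bonds have made and the synchronicity, all at the transition state. Within the amino member, C5-C2 at the transition state of the amino member, 1.77 Å, is shorter than C1-C3, 2.36 Å, and at the transition state of the amino member, C1-C3 is further along than C5-C2. Within the methyl member, C1-C3 at the transition state of the methyl member, 2.44 Å, is longer than C5-C2, 1.79 Å, and at the transition state of the methyl member, C5-C2 is less advanced than C1-C3. Along the path, the transition state is central in both members. At the far end of the step, the reaction energy in electronic energy between the minima at the two ends of the path at ωB97M-V/def2-TZVP//B3LYP-D3(BJ)/def2-SVP in the gas phase for the amino member, 17.4 kcal/mol, is lower than that for the methyl member, 22.3 kcal/mol.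

That leaves the bond across the ring from the substituent. Setting the members side by side, C1-C3 at the transition state of the methyl member, 2.44 Å, is longer than that bond at the transition state of the amino member, 2.36 Å. How does the C1-C3 distance go with the barrier in this pair?

In this pair the lower barrier in electronic energy above the minimum at the reactant end of the path at ωB97M-V/def2-TZVP//B3LYP-D3(BJ)/def2-SVP in the gas phase goes with the shorter C1-C3 distance at the transition state.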